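The path starts at its reactant end, before any bond has started to change, with two separate molecules: a diazo compound that carries an ester group, and an alkyne that carries a bromine atom. The reaction as drawn is `COC(=O)[C:9](C)=[N+:7]=[N-:5].C[C:3]#[C:1]Br>>COC(=O)[C@@:9]1(C)[N:7]=[N:5][C:3](C)=[C:1]1Br`. The step drawn here, read from left to right, is a 1,3-dipolar cycloaddition of a diazo compound to an alkyne.

In the diazo compound the reacting atoms form a chain that runs C9, N7, N5. C9 is doubly bonded to N7, and N7 is doubly bonded to N5, the terminal atom of the chain. As drawn, N7 has a positive formal charge and N5 a negative one. Besides N7, C9 carries two groups: a methyl group and the ester group, a methoxycarbonyl group attached through its carbonyl carbon. In the alkyne, C1 and C3 are joined by a triple bond; C1 carries the bromine atom and C3 carries a methyl group. None of the five reacting atoms carries a hydrogen.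

Two bonds form in this step, and each joins one molecule to the other. C9-C1 forms between the diazo carbon and the alkyne carbon that bears bromine. N5-C3 forms between the terminal nitrogen and the alkyne carbon that bears the methyl group. C9-N7 drops to a single bond. C1-C3 is drawn triple in the alkyne and double in the product. No bond is drawn as breaking, and both nitrogen atoms remain in the product. At the saddle point the reacting atoms C9, N7, N5, C3 and C1 form a ring of five atoms.

In the product, C9 has four neighbours: the ester group, its methyl group, N7 and C1. It is drawn there with a defined configuration. C1 still bears the bromine atom and C3 still bears its methyl group, and the two nitrogen atoms are joined by a double bond. The drawings fix the two ends of the step; where between them the saddle point lies is a question for the path itself.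

A bond's progress is the share made of its change in Wiberg bond order from end to end of the path; the energies, electronic, in the gas phase, at B3LYP-D3(BJ)/def2-SVP, count from the complex of the two partners. The step has a barrier of 20.9 kcal/mol and a reaction energy of -44.0 kcal/mol. The saddle point has C9-C1 at 2.29 Å (bond order 0.27) and N5-C3 at 2.27 Å (bond order 0.26). There the two forming bonds have come 25% of their way on the mean; in its class, 233 steps computed alike, the median is 27% and eight of ten lie between 23% and 30%: this step lies inside that span. Of these steps the half with a reaction energy of -44.0 kcal/mol or under has its saddle points at a median of 25%, the other half at 28%: in this class the bonds have come less far at the saddle points of the more downhill steps; this step is of the more downhill half. Three classes computed alike, in the order of their median reaction energies, each with that median and with the median of how far the bonds have come at its saddle points: this step's own class, 233 steps: -44.0 kcal/mol, 27%; 53 steps of the kind a [2+2] cycloaddition of a ketene with an alkene to a cyclobutanone: -28.4 kcal/mol, 41%; 32 steps of the kind a [2+2] cycloreversion of a cyclobutanone to a ketene and an alkene: +22.7 kcal/mol, 52%.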